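`CC(=O)[N:9]=[S@:8](c1ccc([N+](=O)[O-])cc1)[CH2:7][CH:2]=[CH2:1]`

Note to self: go through this one atom by atom. Reactant end of the path, every drawn bond still in place. S8 holds three groups: a para-nitrophenyl ring, the allyl chain through C7, and N9 by a double bond. N9 carries the acetyl group and nothing else besides sulfur. Along the chain, C7 is a methylene joined to C2, and C2 is doubly bonded to the terminal C1. The whole step as drawn: `CC(=O)[N:9]=[S@:8](c1ccc([N+](=O)[O-])cc1)[CH2:7][CH:2]=[CH2:1]>>CC(=O)[N:9]([CH2:1][CH:2]=[CH2:7])[S:8]c1ccc([N+](=O)[O-])cc1`. The step drawn here, read from left to right, is a [2,3] rearrangement of an allyl sulfilimine to an N-allyl sulfenamide.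

Now compare the two sides atom by atom. C1-N9 forms, a new bond between the terminal alkene carbon and the nitrogen. C7-S8 breaks, which takes the chain off sulfur. The allyl chain ends up attached through its other end: C1 is the methylene on nitrogen in the drawn product, and C7 is now the terminal alkene carbon. C2-C7 rises to a double bond, and C1-C2 and S8-N9 each drop to a single bond. S8 stays on N9 and keeps the aryl ring. N9 keeps the acetyl group. Two things stay open: where the transition state lies, and in what order the two bonds change.

Conventions for what comes next: the level is B3LYP-D3(BJ)/def2-SVP in the gas phase and the energies are given in electronic energy, unless something else is named; a barrier is counted from the minimum at the reactant end of the path. Bond orders too: the bond orders are of Wiberg's kind, in the IAO basis.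

Look to N9 and C1, and to C7 and S8: at 2% of the stretch of the path in which the bonds change the electronic energy at B3LYP-D3(BJ)/def2-SVP in the gas phase is 5.8 kcal/mol above the minimum at the reactant end of the path, with C1-N9 at 2.78 Å (bond order 0.04), C7-S8 at 1.92 Å (0.82).

Where does the transition state lie? The transition state lies at 42% of the stretch of the path in which the bonds change. How high is that point? The calculation gives a barrier in electronic energy above the minimum at the reactant end of the path at B3LYP-D3(BJ)/def2-SVP in the gas phase that comes to 10.9 kcal/mol. Beside it stands a barrier in electronic energy above the minimum at the reactant end of the path at ωB97M-V/def2-TZVP//B3LYP-D3(BJ)/def2-SVP in the gas phase that comes to 20.3 kcal/mol. How much of the bond-order change is done there? The two forming and breaking bonds have made 34% of their change in bond order at the transition state, on average: by that measure (under 40% early, over 60% late) it is early; where it lies on the way, in per cent of the stretch, is another measure. Which of C7-S8 and C1-N9 has come further at that point? C7-S8 is further along than C1-N9 at the transition state.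

Next on the path, look again at N9 and C1, then at C7 and S8: at 49% of the stretch of the path in which the bonds change the electronic energy at B3LYP-D3(BJ)/def2-SVP in the gas phase is 10.5 kcal/mol above the minimum at the reactant end of the path, with C1-N9 at 2.29 Å (bond order 0.29), C7-S8 at 2.37 Å (0.40). At 49% of that stretch the path is not yet at its end: the energy there lies 40.7 kcal/mol above the minimum at the product end of the path. The step has a reaction energy in electronic energy between the minima at the two ends of the path at B3LYP-D3(BJ)/def2-SVP in the gas phase that comes to -30.2 kcal/mol.

Do C7-S8 and C1-N9 change together or one after the other? Along the path C7-S8 changes before C1-N9. In figures, C7-S8 is half changed at 45% of the stretch of the path in which the bonds change, and C1-N9 is half changed at 65% of that stretch. The def2-SVP basis is too small for the bonds of oxidised sulfur. B3LYP-D3(BJ)/def2-SVP puts this step's reaction energy too low: on the same geometries ωB97M-V/def2-TZVP gives -22.3 kcal/mol.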